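Take the drawing first, and look at what sits on the reacting atoms. Here is the cyanomethyl member as drawn: `[CH2:5]=[NH+:7][CH2-:8].C[C:4]#[C:3]CC#N>>C[C:4]1=[C:3](CC#N)[CH2:8][NH:7][CH2:5]1`. And here is the 3-methoxyphenyl member: `[CH2:5]=[NH+:7][CH2-:8].COc1cccc([C:3]#[C:4]C)c1>>COc1cccc([C:3]2=[C:4](C)[CH2:5][NH:7][CH2:8]2)c1`. What do you see? C4 carries a methyl group in both. C5 and C8 carry only hydrogens, and N7 joins them. C3 is where the two differ: it holds the cyanomethyl group in one member and the 3-methoxyphenyl group in the other. Two bonds form, C5-C4 and C8-C3. C4-C3 drops to a double bond and C5-N7 drops to a single bond. The product holds a five-membered ring. So the one change stands directly on an atom that gains a bond, and the methoxy group sits further off on its ring.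

What would you expect from these structures alone? The forecaster reasoned that the alkyne would have to accept electron density in the forming bonds. It expected the aryl ring to lower the empty orbital of the triple bond. The forecaster expected that ring to delocalise the character building on C3 in the transition state. The forecaster reasoned that the methylene would insulate the cyano group from the triple bond. The cyanomethyl alkyne should then behave as a dialkyl alkyne with only an inductive pull. The forecaster expected the 3-methoxyphenyl member to have the lower barrier and guessed a gap between the two.

Unless the sentence names something else, read every energy as electronic energy at ωB97M-V/def2-TZVP on geometries from B3LYP-D3(BJ)/def2-SVP in the gas phase and every barrier as measured from the separated molecules. The blind forecast that the 3-methoxyphenyl member would have the lower barrier does not hold: the barrier in electronic energy above the separated molecules at ωB97M-V/def2-TZVP//B3LYP-D3(BJ)/def2-SVP in the gas phase for the 3-methoxyphenyl member, 3.0 kcal/mol, is higher than that for the cyanomethyl member, 0.8 kcal/mol. On the size of the gap: the blind forecast of 2.5 kcal/mol for the gap by which the 3-methoxyphenyl member would lie below the other, both barriers taken in electronic energy above the separated molecules at ωB97M-V/def2-TZVP//B3LYP-D3(BJ)/def2-SVP in the gas phase, came out 4.7 kcal/mol too large.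

What does swapping the group do to the barrier? The barrier in electronic energy above the separated molecules at ωB97M-V/def2-TZVP//B3LYP-D3(BJ)/def2-SVP in the gas phase of the 3-methoxyphenyl member lies 2.2 kcal/mol above that of the cyanomethyl member.

Now look inside each transition state. Bond orders are Wiberg bond orders in the IAO basis and charges are IAO charges, at B3LYP-D3(BJ)/def2-SVP. The transition state is early in both members. How long is C8-C3, the bond closing on the carbon that carries the group? C8-C3 at the transition state of the cyanomethyl member, 2.50 Å, is shorter than that bond at the transition state of the 3-methoxyphenyl member, 2.58 Å. And C5-C4, at the methyl end? C5-C4 at the transition state of the 3-methoxyphenyl member, 2.41 Å, is shorter than that bond at the transition state of the cyanomethyl member, 2.52 Å.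

How do the two bonds compare within each member? C5-C4 at the transition state of the cyanomethyl member, 2.52 Å, and C8-C3, 2.50 Å, are about the same, and at the transition state of the cyanomethyl member, C8-C3 and C5-C4 are about equally far along. Turning to the other member, C5-C4 at the transition state of the 3-methoxyphenyl member, 2.41 Å, is shorter than C8-C3, 2.58 Å.

Next, the charges. The two members are about the same in the charge on C5, the charge on C4 and the charge on C3, all at the transition state. C8 is the atom to compare: the charge on C8 at the transition state of the cyanomethyl member, -0.31 e, is more negative than that at the transition state of the 3-methoxyphenyl member, -0.28 e.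

Where does the step end? The reaction energy in electronic energy between the separate, relaxed molecules of the two sides at ωB97M-V/def2-TZVP//B3LYP-D3(BJ)/def2-SVP in the gas phase for the cyanomethyl member, -88.5 kcal/mol, is lower than that for the 3-methoxyphenyl member, -85.3 kcal/mol.

You can also read a second pair of barriers: the barrier in electronic energy above the separated molecules at B3LYP-D3(BJ)/def2-SVP in the gas phase for the cyanomethyl member, -1.3 kcal/mol, is lower than that for the 3-methoxyphenyl member, 0.9 kcal/mol.

Which way does the C5-C4 distance at the transition state go with the barrier in this pair?

In this pair the lower barrier in electronic energy above the separated molecules at ωB97M-V/def2-TZVP//B3LYP-D3(BJ)/def2-SVP in the gas phase goes with the longer C5-C4 distance at the transition state.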